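`C/[N+:8]([CH2-:3])=[CH:4]/C#N.C/[CH:2]=[N:6]/C`

Two bonds have to be made, C4-C2 and C3-N6, and I read them off `C/[N+:8]([CH2-:3])=[CH:4]/C#N.C/[CH:2]=[N:6]/C>>C[N:8]1[CH2:3][N:6](C)[C@@H:2](C)[C@@H:4]1C#N`. As drawn, no bond breaks. C2-N6 and C4-N8 each drop to a single bond. The step drawn here, read from left to right, is a 1,3-dipolar cycloaddition of an azomethine ylide to an imine.

I look at the two partners next. The dipole has a formal plus on N8 and a formal minus on C3. C4 carries the cyano group. The imine has one methyl group on C2 and another on N6. C4 joins C2 and C3 joins N6, so a ring closes. In the drawn product that ring has five atoms: N8, C3, N6, C2 and C4.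

Now I fix the geometry. The saddle point and the minima on both sides were optimised at B3LYP-D3(BJ)/def2-SVP, in the gas phase. Every other level here is a single point on those geometries. The saddle point is endo. I have four questions open. How high is the barrier at the geometry's own level? What barrier comes out at each other level? What reaction energy goes with each level? How far does each barrier differ from the one at the geometry's own level?

Unless something else is named, barriers are counted from the separated molecules and given in electronic energy, in the gas phase, at B3LYP-D3(BJ)/def2-SVP. I start from the geometry's own level, where the calculation gives a 4.2 kcal/mol barrier above the separated molecules, in electronic energy at B3LYP-D3(BJ)/def2-SVP in the gas phase. Then I change the basis set alone and write down a 3.2 kcal/mol barrier above the separated molecules, in electronic energy at B3LYP-D3(BJ)/6-31G(d)//B3LYP-D3(BJ)/def2-SVP in the gas phase. The next single point carries another functional and another basis set, and it brings a 5.0 kcal/mol barrier above the separated molecules, in electronic energy at M06-2X/6-311+G(d,p)//B3LYP-D3(BJ)/def2-SVP in the gas phase. The last single point comes out at a 5.4 kcal/mol barrier above the separated molecules, in electronic energy at ωB97X-D/def2-SVP//B3LYP-D3(BJ)/def2-SVP in the gas phase.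

Now the reaction energies, with the levels in the same order. I begin with a reaction energy that comes to -44.5 kcal/mol between the separate, relaxed molecules of the two sides, in electronic energy at B3LYP-D3(BJ)/def2-SVP in the gas phase. The changed basis set brings a reaction energy that comes to -45.9 kcal/mol between the separate, relaxed molecules of the two sides, in electronic energy at B3LYP-D3(BJ)/6-31G(d)//B3LYP-D3(BJ)/def2-SVP in the gas phase. Next I note a reaction energy that comes to -49.9 kcal/mol between the separate, relaxed molecules of the two sides, in electronic energy at M06-2X/6-311+G(d,p)//B3LYP-D3(BJ)/def2-SVP in the gas phase. The last entry is a reaction energy that comes to -54.6 kcal/mol between the separate, relaxed molecules of the two sides, in electronic energy at ωB97X-D/def2-SVP//B3LYP-D3(BJ)/def2-SVP in the gas phase.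

Back to the barrier, and to the shifts against the geometry's own level, again in the same order. In electronic energy in the gas phase, the change from B3LYP-D3(BJ)/def2-SVP to M06-2X/6-311+G(d,p)//B3LYP-D3(BJ)/def2-SVP moves the barrier, counted from the separated molecules, by 0.8 kcal/mol: the two values count as about the same. In electronic energy in the gas phase, the change from B3LYP-D3(BJ)/def2-SVP to ωB97X-D/def2-SVP//B3LYP-D3(BJ)/def2-SVP raises the barrier, counted from the separated molecules, by 1.2 kcal/mol.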